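`CC(C)/[CH:7]=[S+:5]/[O-:9].Fc1c(F)c(F)c([C:8]#[CH:4])c(F)c1F>>CC(C)[C@H:7]1[S:5][O:9][CH:4]=[C:8]1c1c(F)c(F)c(F)c(F)c1F`

`CC(C)/[CH:7]=[S+:5]/[O-:9].c1ccc([C:8]#[CH:4])nc1>>CC(C)[C@H:7]1[S:5][O:9][CH:4]=[C:8]1c1ccccn1`

The pair shown is made of two reactions of a single class: each time, from left to right as drawn, a 1,3-dipolar cycloaddition of a sulfine (a thiocarbonyl oxide) to an alkyne.

The pentafluorophenyl member and the 2-pyridyl member start from the same sulfine, in which C7 carries an isopropyl group and a hydrogen and is double-bonded to S5, with a formal positive charge on S5 and a formal negative charge on O9. The second molecule on the left-hand side of each reaction is a terminal alkyne, with a hydrogen on C4 and a triple bond between C4 and C8. The right-hand side of each reaction is one neutral molecule built on a ring of five atoms, running from C7 through S5, O9, C4 and C8 back to C7, and C7 is drawn there as a stereocentre. Two bonds form: C7-C8 and O9-C4. C7-S5 drops to a single bond, C8-C4 drops to a double bond, and the formal charges on S5 and O9 are gone.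

The one group that is changed stands on C8. In the pentafluorophenyl member it is a benzene ring carrying five fluorine atoms; in the 2-pyridyl member it is a pyridine ring joined through the carbon next to its nitrogen. On the left-hand side the group is bonded directly to C8, an atom of the triple bond. On the right-hand side it is bonded directly to C8 as well, a ring atom that now holds the double bond to C4 and the new bond to C7.

Reaction energies are ranked with their signs, the more negative being the lower, and not ranked at 1.0 kcal/mol or less apart; neither the kind of energy nor the medium changes: each number is an electronic reaction energy in the gas phase; at neither level is a structure relaxed again: reactants and products stand as optimised at B3LYP-D3(BJ)/def2-SVP; both reaction energies are defined alike: the difference between the separate, relaxed molecules of the two sides, with the left-hand side subtracted. The pentafluorophenyl member's reaction energy at B3LYP-D3(BJ)/def2-SVP amounts to -68.7 kcal/mol, the 2-pyridyl member's to -71.2 kcal/mol: a difference of 2.5 kcal/mol, and the 2-pyridyl member lies lower. At ωB97M-V/def2-TZVP the reaction energy of the pentafluorophenyl member is -54.8 kcal/mol and that of the 2-pyridyl member -56.6 kcal/mol; the 2-pyridyl member's reaction energy is the lower of the two, by 1.8 kcal/mol. Run the 2-pyridyl member's reaction forwards and the pentafluorophenyl member's backwards, on paper: the energy of that exchange is the 2-pyridyl member's reaction energy less the pentafluorophenyl member's. From B3LYP-D3(BJ)/def2-SVP to ωB97M-V/def2-TZVP, +13.9 kcal/mol is the shift of the pentafluorophenyl member's reaction energy and +14.6 kcal/mol that of the 2-pyridyl member's; the difference reads -2.5 kcal/mol at B3LYP-D3(BJ)/def2-SVP and -1.8 kcal/mol at ωB97M-V/def2-TZVP and so changes by 0.7 kcal/mol. Within the class (617 counted pairs from 500 reactions), signs aside, the median is 11.7 kcal/mol for a reaction energy's shift and 0.6 kcal/mol for a difference's change, and 1.9 kcal/mol bounds the change in eight pairs out of ten; a lower member can be named at B3LYP-D3(BJ)/def2-SVP in 470 pairs: at ωB97M-V/def2-TZVP the same member is lower in 400, the other in none, and the call is too close in 70; this pair was itself counted for the class. Looking ahead to the next pair of this class, estimate the difference at ωB97M-V/def2-TZVP by the one at B3LYP-D3(BJ)/def2-SVP; eight times out of ten the two lie within 1.9 kcal/mol; the lower member stays the lower in 400 of 470 pairs that can be ranked; for a single reaction energy the median shift is 11.7 kcal/mol: at least twice a difference's 0.6 kcal/mol; the 1.9 kcal/mol reflects how the differences scatter, not how accurate either level is. Carried over unchanged, this pair's difference would be off by 0.7 kcal/mol, within the 1.9 kcal/mol allowed; the ranking is the same both times: the 2-pyridyl member lies lower at B3LYP-D3(BJ)/def2-SVP and at ωB97M-V/def2-TZVP.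

How often such an estimate holds was counted on some computed cases of the class; for further cases it may hold less often.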